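Start with what sits on the reacting atoms in `[H]/[N:4]=[C:9](\O)[CH:3](O)[C:1]#N>>N#[C:1][NH:4]/[C:9](O)=[CH:3]/O`. Its class: steps of two public data sets, computed anew, in which bonds between the same elements form, break and change their order in the same pattern. The reactant is a neutral open chain of three carbons with a nitrogen at each end. At one end, C9 bears a hydroxyl group and is double-bonded to N4, and N4 bears one hydrogen. Next along the chain, C3 bears a second hydroxyl group and one hydrogen, and it stands between C9 and C1. C1 is the carbon of a cyano group, triple-bonded to the unlabelled nitrogen at the far end of the chain and held to the rest of the molecule by the C3-C1 bond alone. N4 and C1 are not bonded in the reactant: C9 and C3 lie between them along the chain. Both oxygens stay on their carbons in this step, and every hydrogen stays on its atom. The product is neutral as well.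

One bond forms, one breaks, and two change their order. The C3-C1 bond breaks, which takes the cyano group off the carbon chain with its triple bond intact. The N4-C1 bond forms, and N4 now bears the cyano group, its hydrogen and C9. The C9-N4 bond drops to a single bond, and the C3-C9 bond rises to a double bond, whose two carbons bear one hydroxyl group each; C3 also keeps its hydrogen. At the saddle point the reacting atoms C1, C3, C9 and N4 form a ring of four atoms.

On geometries from B3LYP-D3(BJ)/def2-SVP throughout: electronic energies in the gas phase, with barriers from the minimum at the reactant end of the path. -0.2 kcal/mol: by so much this step's barrier moves from M06-2X/def2-TZVP, 68.5 kcal/mol, to ωB97M-V/def2-TZVP, 68.3 kcal/mol. The class's own record, 282 steps computed alike: a median move of -0.1 kcal/mol, eight of ten from -0.8 kcal/mol to +1.0 kcal/mol: this step lies inside that span. A small median move, -0.1 kcal/mol: what counts on a next step of this class computed alike is the allowance, 1.1 kcal/mol around the barrier at M06-2X/def2-TZVP with the median added: it held in eight of ten or more of these steps. For this step too the sum came within the allowance: 68.4 kcal/mol, 0.1 kcal/mol from its barrier at ωB97M-V/def2-TZVP; with nothing added the two barriers lie 0.2 kcal/mol apart; this step is itself among the 282 steps counted.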